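Let us look first at what sits on the reacting atoms in `CO[c:1]1o[cH:9][cH:3][cH:6]1.FC[CH:2]=[O:7]>>CO[C@:1]12O[C@H:9]([CH:3]=[CH:6]1)[O:7][C@H:2]2CF`. The left-hand molecule is a ring of five atoms with one oxygen in it. C1 carries a methoxy group and stands next to the ring oxygen. C9, on the other side of that oxygen, carries a hydrogen, and C3 and C6 complete the ring. In the aldehyde, C2 carries a fluoromethyl group and a double bond to O7.

The step drawn here, read from left to right, is a hetero-Diels-Alder reaction of a diene with a heterodienophile.

Two bonds must form: C1-C2 and C9-O7. C2-O7 drops to a single bond. C1-C6 and C3-C9 drop to single bonds, and C6-C3 rises to a double bond. The path is exo, and the reacting atoms form a ring of six at the transition state.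

What would we say from the structures alone? The forecaster mistakenly reasoned that the methoxy group would make C1 the nucleophilic end of the ring, when this donor in fact makes the far end, C9, the nucleophilic one. It reasoned that the fluoromethyl group would make C2 more electrophilic. The forecaster expected this pairing to lower the barrier against an unsubstituted ring and a plain aldehyde. The forecaster pictured a polar transition state that the methoxy group should stabilise. It reasoned that the ring would have to give up its stabilisation and that a carbon-oxygen double bond would have to become two single bonds. The forecaster concluded that the net driving force should be small. The forecaster guessed one value for the barrier, and it guessed one for the reaction energy.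

How high is this saddle point, then? Unless something else is named, an energy here is an electronic energy at ωB97M-V/def2-TZVP on geometries from B3LYP-D3(BJ)/def2-SVP in the gas phase and a barrier is counted from the separated molecules. We start from the bare electronic energy, where the calculation gives a barrier of 23.4 kcal/mol above the separated molecules, in electronic energy at ωB97M-V/def2-TZVP//B3LYP-D3(BJ)/def2-SVP in the gas phase. The blind forecast of 21.0 kcal/mol for the barrier in electronic energy above the separated molecules at ωB97M-V/def2-TZVP//B3LYP-D3(BJ)/def2-SVP in the gas phase lies 2.4 kcal/mol under the calculated value.

Now we walk through the other kinds of energy at this same saddle point. Zero-point energy is the vibrational energy that a molecule keeps even in its lowest vibrational state. With that term included, we have a barrier of 25.5 kcal/mol above the separated molecules, in electronic energy with zero-point energy at ωB97M-V/def2-TZVP//B3LYP-D3(BJ)/def2-SVP in the gas phase. Enthalpy comes next, with a barrier of 24.5 kcal/mol above the separated molecules, in enthalpy at ωB97M-V/def2-TZVP//B3LYP-D3(BJ)/def2-SVP in the gas phase. Turning to free energy, we write down a barrier of 39.4 kcal/mol above the separated molecules, in free energy (harmonic, 1 atm) at ωB97M-V/def2-TZVP//B3LYP-D3(BJ)/def2-SVP in the gas phase. Our treatment of the low modes then gives a barrier of 39.3 kcal/mol above the separated molecules, in free energy (low modes after Grimme, 1 atm) at ωB97M-V/def2-TZVP//B3LYP-D3(BJ)/def2-SVP in the gas phase. For the other standard state, the harmonic treatment gives a barrier of 37.5 kcal/mol above the separated molecules, in free energy (harmonic, 1 M) at ωB97M-V/def2-TZVP//B3LYP-D3(BJ)/def2-SVP in the gas phase. On the same standard state, the low-mode treatment brings us to a barrier of 37.5 kcal/mol above the separated molecules, in free energy (low modes after Grimme, 1 M) at ωB97M-V/def2-TZVP//B3LYP-D3(BJ)/def2-SVP in the gas phase.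

Where does the step lead? The step has a reaction energy of -3.6 kcal/mol between the separate, relaxed molecules of the two sides, in electronic energy at ωB97M-V/def2-TZVP//B3LYP-D3(BJ)/def2-SVP in the gas phase. The blind forecast of -7.0 kcal/mol for the reaction energy in electronic energy between the separate, relaxed molecules of the two sides at ωB97M-V/def2-TZVP//B3LYP-D3(BJ)/def2-SVP in the gas phase lies 3.4 kcal/mol under the calculated value. The path has a reaction energy of 5.2 kcal/mol between the minima at the two ends of the path, in electronic energy at ωB97M-V/def2-TZVP//B3LYP-D3(BJ)/def2-SVP in the gas phase. The path also shows a reaction energy of 11.1 kcal/mol between the minima at the two ends of the path, in electronic energy at B3LYP-D3(BJ)/def2-SVP in the gas phase.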